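Which bonds have to be made and broken in `C[Si](C)(C)C[C:2]#[N+:8][N-:5][CH:9]=[C:1](C)[CH3:3]>>C[Si](C)(C)C/[CH:2]=[N:8]/[N:5]=[CH:9]\[C:1](C)=[CH2:3]`? You make H3-C2 and you break H3-C3. As drawn, from left to right, this step is a [1,6] shift of hydrogen from a methyl group, cis to the dipole on the far carbon of the vinyl group, to the nitrile carbon of an N-vinyl nitrile imine, giving an azine. This shift is one of two rival steps of this nitrile imine, and this calculation does not show it to beat the other, ring closure to a 4H-pyrazole. What does the reactant look like? Start at C2: it is triply bonded to N8, which bears the formal positive charge, and N8 is singly bonded to N5, which bears the formal negative charge. On its other side, C2 carries a methylene group with the trimethylsilyl group on it. N5 is joined to C9, a carbon with one hydrogen, and C9 is doubly bonded to C1. C1 carries two methyl groups, and C3 is the methyl carbon with H3 on it. What do you find on the other side of the arrow? The azine carries no formal charge. H3 passes from C3 to C2, and C3 becomes a methylene end. C3-C1 rises to a double bond, C1-C9 drops to a single bond, and C9-N5 rises to a double bond. N8-C2 is drawn triple in the nitrile imine and double in the azine, where C2 carries one hydrogen beside its methylene group. The geometries are those optimised in the gas phase, and a solvent model enters by single-point energies on them; as its zero a barrier has the reactant at its lowest located minimum; the barriers told here are electronic energies, all at B3LYP-D3(BJ)/def2-SVP. From the gas phase to a conductor-like polarizable continuum model of toluene this step's barrier goes from 24.1 kcal/mol to 23.9 kcal/mol, and the shift is -0.2 kcal/mol. Among the steps counted for the class, 99 in all, eight of ten shifts lie from -0.5 kcal/mol to -0.1 kcal/mol, around a median of -0.3 kcal/mol; this step is one of the counted; it lies within that span. Turning to a further step of this class, take 0.3 kcal/mol off the value in the gas phase, and the result estimates that step's barrier in the conductor-like model of toluene, plus or minus 0.2 kcal/mol, the farthest that the span runs from its median; the margin speaks of the shift alone and leaves open whether the continuum model is right; more than half of the median shift is margin here (0.2 kcal/mol of 0.3 kcal/mol): the direction carries to a further step, the size much less so. On the present step 24.1 kcal/mol less 0.3 kcal/mol comes out at 23.8 kcal/mol; the barrier computed in the conductor-like model of toluene is 23.9 kcal/mol; the gap, 0.1 kcal/mol, lies inside the margin; the barrier in the gas phase, left as it is, lies 0.2 kcal/mol from the value computed in the conductor-like model of toluene.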